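`FC(F)[C:2]#[N+:9][S-:3].CO[C@H](C)[CH:5]=[O:4]`

A difluoromethyl group sits on C2 of `FC(F)[C:2]#[N+:9][S-:3]`; C2 is joined to N9 and N9 to S3, with a formal positive charge on N9 and a formal negative charge on S3. The aldehyde `CO[C@H](C)[CH:5]=[O:4]` has a hydrogen on its carbonyl carbon C5 and, next to C5, a stereocentre bearing a methoxy group and a methyl group. The product as drawn is `CO[C@H](C)[C@@H:5]1[S:3][N:9]=[C:2](C(F)F)[O:4]1`. The step drawn here, read from left to right, is a 1,3-dipolar cycloaddition of a nitrile sulfide to a carbonyl group. The two reactants end as a single molecule, with a five-membered ring made up of C2, O4, C5, S3 and N9. The new bond C2-O4 forms between the nitrile carbon and the carbonyl oxygen, and the new bond S3-C5 forms between the sulfur atom and the carbonyl carbon. No pair of atoms bonded in the reactants is parted in the product. C2-N9 is a triple bond in the nitrile sulfide and a double bond in the ring, and O4-C5 drops to a single bond. The product is drawn with no formal charge on N9 or S3. C5 is a stereocentre in the product, with a defined configuration as drawn, and it stands directly beside the stereocentre that bears the methoxy group. A reaction energy here is the product side's energy less the reactant side's, taken between the separate, relaxed molecules of the two sides; the class is one in which two molecules become one; the level is B3LYP-D3(BJ)/def2-SVP in the gas phase, for geometries and harmonic frequencies too; 298.15 K, every species an ideal gas at 1 atm. A correction of +18.7 kcal/mol leads from this step's reaction energy of -41.5 kcal/mol in electronic energy to -22.8 kcal/mol in free energy. Two molecules end as one, so free motion has turned into vibration: the entropy term alone comes to +15.8 kcal/mol; zero-point energy and thermal enthalpy make up the other +2.9 kcal/mol of the correction. Over all 22,021 computed steps in which two molecules become one, whatever their class, none larger than 28 non-hydrogen atoms, the median correction is +18.1 kcal/mol, four in five from +16.1 kcal/mol to +19.7 kcal/mol; so a step of no known class is estimated by its electronic reaction energy plus 18.1 kcal/mol, with 2.0 kcal/mol as the margin. The margin is too narrow for some kinds of joining, though, whose correction is only about 15 kcal/mol. The 63 steps counted for this class have their median correction at +17.1 kcal/mol, and four in five of the corrections lie between +15.7 kcal/mol and +18.1 kcal/mol; this step's own correction lies over that range. To estimate the reaction energy in free energy of a further step of this class, add 17.1 kcal/mol to its electronic reaction energy and allow 1.4 kcal/mol, as far as that range reaches from the median; it is the correction's spread that the margin measures: how accurate the reaction energy is at this level is another matter. For this step the count of molecules alone leads to -23.4 kcal/mol, the calculation to -22.8 kcal/mol: a gap of 0.6 kcal/mol, inside the count's margin of 2.0 kcal/mol. With the class known, -41.5 kcal/mol plus 17.1 kcal/mol comes to -24.4 kcal/mol, which leaves 1.6 kcal/mol to the computed -22.8 kcal/mol, outside the class's margin of 1.4 kcal/mol; of the two the rule by the count of molecules lands nearer. On the same geometries the more reliable ωB97M-V/def2-TZVP gives this step an electronic reaction energy of -49.1 kcal/mol.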